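Look at the groups around the reacting atoms in this reaction: `c1n(Cc2ccccc2)nnc1COc1ccc([CH:8]=[O:6])cc1OC.[C:5]1N(C(=C(C)N1C)C)C.CO>>O(Cc1cn(Cc2ccccc2)nn1)c1ccc(cc1OC)[C@@H:8]([c:5]1n(C)c(C)c(C)[n+]1C)[O-:6].CO`. C8 is the aldehyde carbon: it carries one hydrogen, is doubly bonded to O6 and sits on a benzene ring. On that ring, a methoxy group stands meta to C8 and an ether oxygen stands para to it. That ether oxygen is joined through a methylene group to a triazole ring bearing a benzyl group. C5 is the carbene carbon, placed between two ring nitrogens. The tetramethylimidazolylidene has a five-membered ring, with a methyl group on each nitrogen and on each of the other two ring carbons. The methanol appears on both sides, drawn unchanged.

The step is an addition of an N-heterocyclic carbene to an aldehyde, with methanol beside the oxygen.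

What has to change? As drawn, C8-C5 forms and C8-O6 drops to a single bond. In the product, O6 carries a negative formal charge and the ring from the carbene carries a positive one.

Before you look at the saddle point, one note on terms: Wiberg bond orders come from GFN2-xTB. How long is C8-C5 in the transition state, and what is its bond order? The saddle point shows a C8-C5 distance of 2.10 Å at the transition state and a bond order of 0.36 for C8-C5. And what about the carbon-oxygen bond? The same structure has a bond order of 1.56 for C8-O6. Now compare the product side, where the computed structure shows C8-C5 measuring 1.52 Å at the path's end.

Now the energies: barriers are counted from the reactant-side minimum, as gas-phase electronic energy; in that minimum the molecules form one complex.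

Behind both energies and geometries stands OrbMol v2, which is a neural network potential. The potential was built to copy ωB97M-V with def2-TZVPD. Each electronic energy includes a correction from a small network taught on related steps at the potential's target DFT level.

How high is the climb? The calculation yields an activation barrier of 9.7 kcal/mol. And where does the step finish? The step comes out with an energy of reaction of -7.2 kcal/mol, from the first minimum to the last, with the products together as one complex. The barrier counts from one arrangement and conformer of the partners, and a lower one is not ruled out. The drawing leaves out a hydrogen bond from a hydroxyl hydrogen of the methanol to O6, present at all three points.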